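A: Here is the step. `[Pd:3]([Cl:1])([CH2:2][CH2:5]c1c(O)cc2c(CCN(C[C@@H]2C2CCCCC=2)C)c1)<-[C:4]1N(c2c(cc(cc2C)C)C)CCN1c1c(cc(cc1C)C)C>>[PdH:3]<-1(<-[C:4]2N(c3c(C)cc(C)cc3C)CCN2c2c(C)cc(C)cc2C)(<-[CH2:2]=[CH:5]1c1cc2c(cc1O)[C@H](CN(CC2)C)C1CCCCC=1)[Cl:1]`

B: Start at the far end, with the cyclohexene ring. It hangs on a carbon of a seven-membered ring that holds a methyl-bearing nitrogen and shares an edge with a benzene ring. That benzene ring carries a hydroxyl group, and on the neighbouring ring carbon sits C5, which holds H5 and leads through C2 to Pd3.

A: What else sits on the metal?

B: In the starting complex Pd3 carries a dimesityl imidazolidinylidene carbene and chloride. At the start H5 and C5 are held by Pd3 in an agostic contact, which the drawing does not show.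

A: What does the step do?

B: What happens here is the loss of a beta hydrogen from a palladium alkyl to the metal. As drawn, Pd3-H5 forms, and C5-H5 breaks; C5 joins Pd3 as part of the bound alkene.

A: Where do the numbers come from?

B: The origin of structures and energies is OrbMol v2 (a neural network potential).

A: How far does the study reach?

B: This is a single step of the cycle, from a complex treated as formed.

A: The blind forecaster saw a note on the starting form, the drawing and the kind of step, and no number. The forecaster reasoned that the tightly held agostic start, with C5-H5 already stretched toward the open site, needed little reorganisation, and took the hydrogen transfer for a short in-plane slide over a low barrier. The alkyl opposite the carbene looked strained to the forecaster, two strong donors facing each other, and that was judged to help the step along. Hydride was pictured ending opposite the weak chloride and cis to the carbene, with the alkene across from the carbene. The benzylic C5 promised a styrene-like alkene conjugated with the ring, which the forecaster thought would lower both saddle and end, while a hydroxyl contact to chloride was thought to change little. The mesityl wings were taken to press on the alkene, which was thought to hold only weakly opposite the carbene, and the end was placed roughly level with the start, a little uphill. The saddle was pictured as fairly late, with the metal-hydrogen bond almost formed and the carbon-hydrogen bond well stretched.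

B: Now the calculation. OrbMol v2 aims to copy ωB97M-V/def2-TZVPD; a small network taught at that level on similar steps corrected its electronic energies.

A: Where does the scale start?

B: Counting starts at the starting form, in gas-phase electronic energy. The step climbs a barrier of 2.3 kcal/mol. One initial conformer underlies the barrier. The end lies 12.0 kcal/mol below the start.

A: And the forecast?

B: The guess for the barrier, 5.0 kcal/mol, turned out 2.7 kcal/mol too high. The guess for end minus start, 2.0 kcal/mol, ended up 14.0 kcal/mol too high.

A: What of the saddle point geometry?

B: At the transition state Pd3-H5 is 1.58 Å, at the end 1.54 Å. For Pd3-H5 at the saddle point the forecast came to 1.60 Å, 0.02 Å too long. C5-H5 is 1.23 Å at the start and 1.57 Å at the saddle. The guess for C5-H5 at the saddle point, 1.45 Å, came out 0.12 Å too short. Pd3-C5 is 2.27 Å at the start and 2.25 Å at the saddle. C2-C5 passes from 1.47 Å through 1.41 Å in the transition state to 1.36 Å.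

A: And the other bonds at the metal?

B: Pd3-C2 is 2.01 Å at the start, 2.09 Å in the transition structure and 2.27 Å at the end. At the start Pd3-C4 is 2.10 Å, at the saddle point 2.06 Å, at the end 2.00 Å. Pd3-Cl1 runs from 2.34 Å at the start to 2.37 Å at the transition state and to 2.41 Å at the end.

A: Which sites do the atoms take on the metal?

B: On Pd3, C2 lies opposite C4 at the start and the former H5 opposite Cl1 at the end; rearranged forms were not examined.

A: How far do these energies carry?

B: One barrier of the step, forward or back, is near the error of the method. Electronic energies contain no zero-point energy, while a hydrogen moves in this step.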